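`C[C:6](=O)[C@@:9]1(C)[CH:5]=[CH:2][C:4](c2ccccn2)=[CH:3]1`

C6-C3 has to be made and C6-C9 has to be broken in this step: `C[C:6](=O)[C@@:9]1(C)[CH:5]=[CH:2][C:4](c2ccccn2)=[CH:3]1>>C[C:6](=O)[C@H:3]1[C:9](C)=[CH:5][CH:2]=[C:4]1c1ccccn1`. The step drawn here, read from left to right, is a [1,5]-sigmatropic shift of an acyl group around a cyclopentadiene ring.

What does the reactant hold? A five-membered carbon ring runs through C9, C5, C2, C4 and C3. C9 is the one saturated ring atom, and it bears a methyl group and an acetyl group, whose carbonyl carbon is C6. The two ring double bonds are C2-C5 and C3-C4, joined through the single bond C4-C2. C2, C3 and C5 each carry a hydrogen. C4 carries a pyridine ring, attached through the carbon next to the pyridine nitrogen. C9 is drawn with a defined configuration.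

Which atoms does the acetyl group link in each molecule? C6 is bonded to C9 in the reactant and to C3 in the product, and C9 and C3 are neighbours in the five-membered ring. C6 keeps its oxygen and its methyl group on both sides of the arrow. Reactant and product are isomers: no atom is gained or lost.

What happens to the bonds of the ring? C6-C9 breaks and C6-C3 forms in the same step. C9-C5 rises to a double bond, and C4-C2 rises to a double bond. C3-C4 drops to a single bond, and C2-C5 drops to a single bond.

What is new in the product? The saturated ring atom is now C3, which bears the acetyl group and its hydrogen and has a defined configuration as drawn. The new double bonds are C9-C5 and C4-C2, and C9 now bears the methyl group as its one substituent.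

In this class one molecule passes through the saddle point; level, geometries and harmonic frequencies: B3LYP-D3(BJ)/def2-SVP, gas phase; both barriers count from the reactant at its lowest located minimum. The energy that vibrations keep at absolute zero, the zero-point energy, differs between starting point and saddle point: that difference is added. 17.7 kcal/mol in electronic energy, 16.9 kcal/mol with zero-point energy: a correction of -0.8 kcal/mol. Four in five of 145 counted reactions of the class show a correction from -1.5 kcal/mol to -0.8 kcal/mol, median -1.0 kcal/mol. Taking 1.0 kcal/mol off the electronic barrier of each of these reactions gave the one with zero-point energy to within 0.5 kcal/mol in at least four cases in five: the margin to keep. For this reaction the median correction gives 16.7 kcal/mol, the computed barrier 16.9 kcal/mol: a gap of 0.2 kcal/mol, inside the margin.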